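Student: In this rearrangement, is it the carbon that bears the hydroxyl group whose charge changes most on the way to the transition state?

Tutor: Start from the drawing, `C/[CH:6]=[C:2](\[OH:4])[CH:8]=O>>[H]/[O+:4]=[C-:2]/[CH:6](C)[CH:8]=O`. The reactant is an enol: a carbon-carbon double bond with a methyl group at one end, and a hydroxyl group and a formyl group at the other. The formyl group migrates from one alkene carbon to its neighbour: C8-C6 forms and C2-C8 breaks. The product is drawn with a formal negative charge on carbon and a formal positive charge on oxygen.

Atom by atom, the IAO charge, at B3LYP-D3(BJ)/def2-SVP, in e at the reactant end of the path, then at the transition state, then at the product end: O4 -0.47, -0.39, -0.36; C2 0.15, 0.00, -0.05; C8 0.22, 0.24, 0.27; C6 -0.15, -0.13, -0.17.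

C2 is the alkene carbon that holds both the hydroxyl oxygen O4 and the formyl carbon C8 in the reactant, and on the way to the transition state C2 has become more negative by 0.15 e: the largest such shift among the labelled atoms. In the product drawing this same atom keeps two neighbours, O4 and C6, and bears the formal negative charge. Summed without regard to sign, the charge on the labelled atoms is smaller at the transition state than at either end of the path. Of the whole shift in charge on the labelled atoms the larger part lies before the transition state.

Once more in the order reactant end of the path, transition state, product end, the bonds that change have these Wiberg orders (IAO basis, at B3LYP-D3(BJ)/def2-SVP): C8-C6 0.05, 0.67, 0.96; C2-C8 1.06, 0.48, 0.03; C2-O4 1.09, 1.27, 1.44; C2-C6 1.67, 1.21, 1.05.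

The formyl carbon C8 is bonded to C2 at the start and to C6 at the end, and at the transition state these three carbons form a ring, with the bond C2-O4 outside it. Over the bonds that form or break (C8-C6 and C2-C8), and not over those that only change their order, the synchronicity at the transition state comes to 0.90; at 1 all of them would have gone through the same share of their change in bond order.

Three of the changing bonds end at C2, the carbon of your question. Reactant end of the path, transition state, product end: in that order, the sum of the Wiberg orders of the changing bonds that end at one atom: C2 (C2-C8, C2-O4 and C2-C6): 3.82, 2.96, 2.52, the transition state's neither the lowest nor the highest of the three by as much as 0.10.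

For the migration of the formyl group the calculation gives a barrier of 64.0 kcal/mol in electronic energy above the minimum at the reactant end of the path at ωB97M-V/def2-TZVP//B3LYP-D3(BJ)/def2-SVP in the gas phase.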